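The reactant end of the path holds two partners, an alcohol and a ketone, and the whole step reads `[CH3:6][OH:4].COC[C:7](C1CCCC1)=[O:5]>>[CH2:6]=[O:4].COC[C@@H:7](C1CCCC1)[OH:5]`. The step drawn here, read from left to right, is an uncatalysed transfer of two hydrogens from an alcohol to a carbonyl group.

The alcohol is methanol. In it C6 carries O4 and H6, and O4 carries H4. The ketone bears a ring of five carbons and a methoxymethyl group. Both of these stand on C7, which is double-bonded to O5. On the right of the arrow stand formaldehyde, with C6 double-bonded to O4, and a new alcohol in which C7 carries the former H6 and O5 carries the former H4. As drawn, H6 passes from C6 to C7 and H4 passes from O4 to O5. So H6-C7 and H4-O5 are the two bonds that form, and H6-C6 and O4-H4 are the two that break. C7-O5 drops to a single bond and C6-O4 rises to a double bond.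

The numbers that follow rest on one convention. Energies are given in electronic energy at B3LYP-D3(BJ)/def2-SVP in the gas phase, unless something else is named, and a barrier is counted from the complex of the two partners. Bond orders are Wiberg bond orders in the IAO basis. Where on the way from left to right does the transition state lie? The transition state lies at 46% of the stretch of the path in which the bonds change.

How high does that transition state stand? The climb to it is a 30.0 kcal/mol barrier in electronic energy above the complex of the two partners at B3LYP-D3(BJ)/def2-SVP in the gas phase. Beside it stands a 34.7 kcal/mol barrier in electronic energy above the complex of the two partners at ωB97M-V/def2-TZVP//B3LYP-D3(BJ)/def2-SVP in the gas phase.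

H4 is the hydrogen that O4 gives up and O5 takes. How do its two bonds stand against each other at the transition state? H4-O5 and O4-H4 are about equally far along at the transition state.

H6 is the hydrogen that C6 gives up and C7 takes. And how do the two bonds of H6 compare at that same point? At the transition state, H6-C6 and H6-C7 are about equally far along.

That leaves the two new bonds, H4-O5 and H6-C7. Do they change one after the other, or as a pair? Along the path H4-O5 and H6-C7 change together.

What do the four bonds to H4 and H6 look like just beyond the transition state? 50% into the stretch of the path in which the bonds change, the electronic energy at B3LYP-D3(BJ)/def2-SVP in the gas phase stands at 28.5 kcal/mol above the complex of the two partners; H6-C7 is 1.26 Å long (bond order 0.57), H4-O5 is 1.07 Å long (0.58), H6-C6 is 1.42 Å long (0.35), O4-H4 is 1.33 Å long (0.29).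

And how do H4 and H6 stand towards the close of the stretch? 98% into that stretch the energy stands at 15.7 kcal/mol; H6-C7 is 1.11 Å long (bond order 0.86), H4-O5 is 0.98 Å long (0.79), H6-C6 is 1.84 Å long (0.07), O4-H4 is 1.77 Å long (0.08). The point at 98% of that stretch is not the path's end: its energy stands 7.5 kcal/mol above the minimum at the product end of the path. The whole step carries a reaction energy in electronic energy between the minima at the two ends of the path at B3LYP-D3(BJ)/def2-SVP in the gas phase that comes to 8.2 kcal/mol.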